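`CC[CH:5]=[N+:1]=[N-:3].C[C:4]#[C:6]c1cccnc1`

Note to self, starting from the ring in which the bonds change: five atoms, C5, N1, N3, C6 and C4. The reaction as drawn is `CC[CH:5]=[N+:1]=[N-:3].C[C:4]#[C:6]c1cccnc1>>CC[C@@H:5]1[N:1]=[N:3][C:6](c2cccnc2)=[C:4]1C`. As drawn, from left to right, this step is a 1,3-dipolar cycloaddition of a diazo compound to an alkyne.

Reading the left side: in the diazo compound, C5 is bonded to N1 and N1 is bonded to N3, with a formal plus charge on N1 and a formal minus charge on N3. C5 carries an ethyl group and one hydrogen. In the alkyne, C4 carries a methyl group and C6 carries a pyridine ring. Keep the labels straight: C6 is the carbon with the ring, C4 the one with the methyl group.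

Two bonds form: C5-C4 and N3-C6. So the carbon end of the diazo unit goes onto the methyl-bearing alkyne carbon, and the terminal nitrogen goes onto the carbon with the pyridine ring. C5-N1 drops to a single bond. C4-C6 is drawn triple on the left and double on the right. On the right the formal charges are gone, N1 and N3 are joined by a double bond, and C5 is a stereocentre that still holds its ethyl group and its hydrogen. Walking round the ring on the right: C5 to N1, N1 to N3, N3 to C6, C6 to C4, C4 back to C5.

Now for the calculation. The setting, unless another is named: electronic energy, B3LYP-D3(BJ)/def2-SVP, the gas phase, with a barrier measured from the complex of the two partners. The bond orders are of Wiberg's kind, in the IAO basis.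

Watch C5-C4 and N3-C6: the point at 2% of the stretch of the path in which the bonds change has an electronic energy at B3LYP-D3(BJ)/def2-SVP in the gas phase of 11.9 kcal/mol above the complex of the two partners, with 2.61 Å for C5-C4 (bond order 0.07), 2.70 Å for N3-C6 (0.04).

Where does the transition state lie? The transition state lies at 30% of the stretch of the path in which the bonds change. For the climb to it, the calculation finds a barrier of 18.4 kcal/mol at B3LYP-D3(BJ)/def2-SVP in the gas phase, in electronic energy, above the complex of the two partners. Beside that figure stands a barrier of 20.5 kcal/mol at ωB97M-V/def2-TZVP//B3LYP-D3(BJ)/def2-SVP in the gas phase, in electronic energy, above the complex of the two partners.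

How far have the two forming bonds come at the transition state? Early or late is judged here by the bond orders: on average the two forming bonds have come 25% of their way at the transition state (early under 40%, late over 60%), which makes it early; the place on the way, in per cent of the stretch, is a second measure.

Do C5-C4 and N3-C6 change together or one after the other? Along the path C5-C4 changes before N3-C6. In numbers, C5-C4 has made half of its change by 41% of the stretch of the path in which the bonds change, and N3-C6 has made half of its change by 59% of that stretch. Also, the path has a single stage.

Now C5-C4 and N3-C6 once again: the point at 74% of the stretch of the path in which the bonds change has an electronic energy at B3LYP-D3(BJ)/def2-SVP in the gas phase of 12.1 kcal/mol below the complex of the two partners, with 1.64 Å for C5-C4 (bond order 0.91), 1.94 Å for N3-C6 (0.69). At 74% of that stretch the path is not yet at its end: the energy there lies 37.2 kcal/mol above the minimum at the product end of the path. In the calculation the step has a reaction energy of -49.3 kcal/mol at B3LYP-D3(BJ)/def2-SVP in the gas phase, in electronic energy, between the minima at the two ends of the path.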